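Notes to self on `CC[C:2]1=[CH:5][CH:6]=[CH:1]C1.O=[N+]([O-])[CH:7]=[CH2:3]>>CC[C@:2]12C[C@H:1]([CH:6]=[CH:5]1)[C@@H:7]([N+](=O)[O-])[CH2:3]2`. Start with who sits where. The diene `CC[C:2]1=[CH:5][CH:6]=[CH:1]C1` is a five-membered ring, and its ethyl group stands on C2, one end of the diene; the other end, C1, carries only a hydrogen. In `[CH2:3]=[CH:7][N+](=O)[O-]` the nitro group stands on C7, and C3 is a plain methylene end. C2-C3 forms and C1-C7 forms in the same step. C5-C6 rises to a double bond. C2-C5 drops to a single bond, C6-C1 drops to a single bond, and C3-C7 drops to a single bond. The reacting atoms form a ring of six at the transition state, and the shape is exo. C2 ends up with four carbon neighbours.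

The forecaster reasoned that a nitro-bearing alkene should react readily with a diene whose ring keeps its two ends in reach, so the climb should be easy for a cycloaddition. It thought that making the fully substituted centre at C2 would add some cost. The forecaster argued that trading two pi bonds for two sigma bonds should release plenty of energy.

Convention before any number: barriers are counted from the separated molecules; unless something else is named they are given in electronic energy, in the gas phase, at ωB97M-V/def2-TZVP//B3LYP-D3(BJ)/def2-SVP. For this saddle point the calculation gives an 11.3 kcal/mol barrier in electronic energy above the separated molecules at ωB97M-V/def2-TZVP//B3LYP-D3(BJ)/def2-SVP in the gas phase. On the height: the blind forecast of 15.0 kcal/mol for the barrier in electronic energy above the separated molecules at ωB97M-V/def2-TZVP//B3LYP-D3(BJ)/def2-SVP in the gas phase lies 3.7 kcal/mol over the calculated value. The product side comes out with a reaction energy of -34.3 kcal/mol in electronic energy between the separate, relaxed molecules of the two sides at ωB97M-V/def2-TZVP//B3LYP-D3(BJ)/def2-SVP in the gas phase. The blind forecast of -30.0 kcal/mol for the reaction energy in electronic energy between the separate, relaxed molecules of the two sides at ωB97M-V/def2-TZVP//B3LYP-D3(BJ)/def2-SVP in the gas phase lies 4.3 kcal/mol over the calculated value.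

Now the other zero. Starting from the two partners already stuck to each other, the same saddle point means a 16.3 kcal/mol barrier in electronic energy above the complex of the two partners at ωB97M-V/def2-TZVP//B3LYP-D3(BJ)/def2-SVP in the gas phase.

Next, same geometries and other levels: the barrier in electronic energy above the separated molecules in the gas phase, always with the saddle point and the minima on both sides as optimised at B3LYP-D3(BJ)/def2-SVP, comes to 4.8 kcal/mol at B3LYP-D3(BJ)/def2-SVP, 8.1 kcal/mol at M06-2X/6-311+G(d,p), 10.5 kcal/mol at ωB97X-D/6-311+G(d,p), 8.8 kcal/mol at ωB97X-D/def2-SVP and 11.3 kcal/mol at ωB97M-V/def2-TZVP. As shifts against the geometry's own level: set against B3LYP-D3(BJ)/def2-SVP, M06-2X/6-311+G(d,p)//B3LYP-D3(BJ)/def2-SVP raises the barrier, counted from the separated molecules, by 3.3 kcal/mol, both in electronic energy in the gas phase. Likewise, set against B3LYP-D3(BJ)/def2-SVP, ωB97X-D/6-311+G(d,p)//B3LYP-D3(BJ)/def2-SVP raises the barrier, counted from the separated molecules, by 5.8 kcal/mol, both in electronic energy in the gas phase.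

Solvent models come at the end. For acetonitrile, going from the gas phase to the SMD (solvation model based on density) continuum model of acetonitrile at B3LYP-D3(BJ)/def2-SVP, in electronic energy, moves the barrier, counted from the separated molecules, by 0.9 kcal/mol, which counts as about the same. For toluene, going from the gas phase to the SMD (solvation model based on density) continuum model of toluene at B3LYP-D3(BJ)/def2-SVP, in electronic energy, raises the barrier, counted from the separated molecules, by 1.2 kcal/mol.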